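`C1O[C@H]1[C@@H]1[NH:4][CH2:6]1`

How far does the barrier of a hydrogen shift like this one move between two kinds of calculation, and what do I allow for on the next one?

Start with the two bonds at stake: N4-H6 has to be made and C6-H6 has to be broken, in the step `C1O[C@H]1[C@@H]1[NH:4][CH2:6]1>>C1O[C@H]1[C@@H]1[NH2+:4][CH-:6]1`. A class here gathers steps in which the same bonds change; in this step a hydrogen-nitrogen bond forms and a carbon-hydrogen bond breaks; its fellow members are steps that start from one molecule, from two public data sets, recomputed here. The class takes in which changing bonds share an atom and leaves out all else in a structure; in size the members go up to 9 non-hydrogen atoms.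

Now read the reactant. It is one molecule built from two three-membered rings joined by a single carbon-carbon bond. One ring is an aziridine: N4, C6 and a ring carbon that bears one hydrogen and the link to the other ring. The other ring is an oxirane: an oxygen, a methylene carbon and a ring carbon that bears the link. N4 carries one hydrogen and two ring bonds, with no formal charge. C6 is a methylene carbon with H6 as one of its two hydrogens, and its neighbours are N4 and the ring carbon bearing the link. The two changing bonds share H6, which crosses from C6 to its ring neighbour N4. In the product N4 bears two hydrogens and a formal positive charge, and C6 bears one hydrogen and a formal negative charge.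

Electronic energies in the gas phase, barriers from the minimum at the reactant end of the path; both levels on geometries from B3LYP-D3(BJ)/def2-SVP. This step's barrier reads 68.3 kcal/mol at B3LYP-D3(BJ)/def2-SVP and 67.5 kcal/mol at ωB97M-V/def2-TZVP, a move by -0.8 kcal/mol. The class's own record, 223 steps computed alike: a median move of -0.8 kcal/mol, eight of ten from -2.2 kcal/mol to +1.9 kcal/mol: this step lies inside that span. The allowance, 2.7 kcal/mol, is larger than the class's median move, -0.8 kcal/mol: on a next step of this class computed alike expect the barrier at ωB97M-V/def2-TZVP within 2.7 kcal/mol of the barrier at B3LYP-D3(BJ)/def2-SVP with the median added, as in eight of ten or more of these steps; on a single step the median may bring the sum nearer or take it further off. Taken as it is, this step's barrier at B3LYP-D3(BJ)/def2-SVP misses the one at ωB97M-V/def2-TZVP by 0.8 kcal/mol; adding the median gives 67.5 kcal/mol and leaves 0.0 kcal/mol: within the allowance. This step is itself among the 223 steps counted.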